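`N#CC[N:5]=[N+:9]=[N-:4].CC(=O)C1=CC(=O)[CH:7]=[CH:2]C1=O`

Exam question: follow the addition of an azide to the C7-C2 double bond of a six-membered ring that carries two ring carbonyl groups and an acetyl group, from the structures to the energy of the step.

The reaction as drawn is `N#CC[N:5]=[N+:9]=[N-:4].CC(=O)C1=CC(=O)[CH:7]=[CH:2]C1=O>>CC(=O)C1=CC(=O)[C@@H:7]2[N:5](CC#N)[N:9]=[N:4][C@@H:2]2C1=O`. As drawn, from left to right, this step is a 1,3-dipolar cycloaddition of an azide to an alkene.

In the azide, N5 carries the cyanomethyl group, N9 is the central atom with the formal positive charge, and N4 is the terminal atom with the formal negative charge. In the other partner, C7 and C2 are the two carbons of the ring double bond, and each of them carries one hydrogen. C7 is bonded to one ring carbonyl carbon, and C2 is bonded to the other. The carbonyl carbon on C2 is bonded to the ring carbon that bears the acetyl group; the carbonyl carbon on C7 is bonded to a ring carbon that carries a hydrogen.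

Two bonds must form, N5-C7 and N4-C2, and they close a new ring of five atoms: C7, N5, N9, N4 and C2. C7-C2 drops to a single bond. N5-N9 drops to a single bond as well. Three things stay open: the place of the transition state on the path, the height of the barrier, and the way the two new bonds change relative to each other.

Unless the sentence names something else, read every energy as electronic energy at B3LYP-D3(BJ)/def2-SVP in the gas phase and every barrier as measured from the complex of the two partners. By bond order is meant the Wiberg bond order in the IAO basis.

The pairs to watch along the path are N5 with C7 and N4 with C2. 23% of the way along the stretch of the path in which the bonds change, the electronic energy at B3LYP-D3(BJ)/def2-SVP in the gas phase lies 11.6 kcal/mol above the complex of the two partners; N5-C7 measures 2.34 Å (bond order 0.13), N4-C2 measures 2.43 Å (0.12).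

Where does the transition state lie? The transition state comes at 51% of the stretch of the path in which the bonds change.

How high is the barrier there? The calculation places the transition state at a barrier of 17.0 kcal/mol in electronic energy above the complex of the two partners at B3LYP-D3(BJ)/def2-SVP in the gas phase. Beside it stands a barrier of 20.1 kcal/mol in electronic energy above the complex of the two partners at ωB97M-V/def2-TZVP//B3LYP-D3(BJ)/def2-SVP in the gas phase.

What do N5-C7 and N4-C2 measure at this saddle point? 51% of the way along the stretch of the path in which the bonds change, the electronic energy at B3LYP-D3(BJ)/def2-SVP in the gas phase lies 17.0 kcal/mol above the complex of the two partners; N5-C7 measures 2.06 Å (bond order 0.38), N4-C2 measures 2.12 Å (0.38).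

Do N5-C7 and N4-C2 change together or one after the other? Along the path N5-C7 and N4-C2 change together. The path runs in one stage.

The two new bonds, N5-C7 and N4-C2, are again the ones to look at on the far side of the saddle point. 97% of the way along the stretch of the path in which the bonds change, the electronic energy at B3LYP-D3(BJ)/def2-SVP in the gas phase lies 6.2 kcal/mol below the complex of the two partners; N5-C7 measures 1.57 Å (bond order 0.88), N4-C2 measures 1.63 Å (0.88).

The point at 97% of that stretch is not the path's end: its energy stands 5.5 kcal/mol above the minimum at the product end of the path. The calculation gives a reaction energy that comes to -11.7 kcal/mol in electronic energy between the minima at the two ends of the path at B3LYP-D3(BJ)/def2-SVP in the gas phase.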